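As drawn in `CN(C)C(=O)[CH:1]=[N+:4]=[N-:2].N#C[C:3]#[C:7]C#N>>CN(C)C(=O)[C@H:1]1[N:4]=[N:2][C:7](C#N)=[C:3]1C#N`, a dimethylamide group sits on C1 through its carbonyl carbon, one hydrogen completes that carbon, and a cyano group sits on each of C3 and C7. As drawn, from left to right, this step is a 1,3-dipolar cycloaddition of a diazo compound to an alkyne. The diazo compound `CN(C)C(=O)[CH:1]=[N+:4]=[N-:2]` holds a chain of three reacting atoms, C1, N4 and N2. C1 is double-bonded to N4, N4 is double-bonded to N2, and the formal charges stand as plus on N4 and minus on N2. The carbonyl carbon of the dimethylamide group is bonded directly to C1, and the amide nitrogen carries two methyl groups. The alkyne `N#C[C:3]#[C:7]C#N` has a triple bond between C3 and C7, and each cyano group keeps its own carbon-nitrogen triple bond through the step. Nothing in the drawing of the alkyne separates C3 from C7 apart from their labels: C3 is the carbon that meets C1, and C7 is the carbon that meets N2. Two bonds form in this step: C1-C3 joins the carbon end of the diazo chain to one alkyne carbon, and N2-C7 joins its nitrogen end to the other. C1-N4 drops to a single bond. C3-C7 drops to a double bond. N4-N2 is drawn as a double bond on both sides of the arrow. At the saddle point the reacting atoms form a ring of five atoms, and the amide carbonyl group is s-cis to the reacting C1-N4 double bond. What is new in the product `CN(C)C(=O)[C@H:1]1[N:4]=[N:2][C:7](C#N)=[C:3]1C#N` is a five-membered ring closed by C1-C3 and N2-C7; it carries no formal charges, C1 now bears four single bonds and is drawn as a stereocentre, and C3 and C7 each bear a cyano group on the ring double bond. The geometries come from B3LYP-D3(BJ)/def2-SVP; the barriers, electronic energies in the gas phase, count from the separated molecules. This step's barrier reads 16.3 kcal/mol at B3LYP/def2-SVP and 7.8 kcal/mol at B3LYP-D3(BJ)/def2-SVP, a move by -8.5 kcal/mol. The 226 steps of its class computed alike show -7.9 kcal/mol in the median for that change, eight of ten between -9.7 kcal/mol and -6.2 kcal/mol: this step lies inside that span. What to allow for on a next step of this class computed alike: 1.8 kcal/mol around the barrier at B3LYP/def2-SVP with the class's median added, as in eight of ten or more of these steps. This step's own sum, 8.4 kcal/mol, misses its barrier at B3LYP-D3(BJ)/def2-SVP by 0.6 kcal/mol: within the allowance.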